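`CO[c:6]1[cH:2][cH:4]o[cH:5]1.C[N:1]=[O:9]>>CO[C:6]1=[CH:2][C@H:4]2O[C@@H:5]1[O:9][N:1]2C`

`N#C[c:6]1[cH:2][cH:4]o[cH:5]1.C[N:1]=[O:9]>>C[N:1]1[C@@H:4]2O[C@@H:5]([C:6](C#N)=[CH:2]2)[O:9]1`

As drawn, from left to right, either reaction is a hetero-Diels-Alder reaction of a diene with a heterodienophile.

In the methoxy member and the cyano member alike, the heterodienophile is nitrosomethane, whose nitrogen N1 carries a methyl group and is double-bonded to O9. The diene in each is a furan ring, with C4 and C5 as the carbons flanking the ring oxygen and C2 and C6 as the two carbons that link them on the other side of the ring. Two bonds form in both reactions, C4-N1 and C5-O9, and none breaks. C2-C6 rises to a double bond. C4-C2, C6-C5 and N1-O9 each drop to a single bond. The one group that changes stands on C6: a methoxy group in the methoxy member, a cyano group in the cyano member. C6 itself gains no new bond partner, yet it is directly bonded to C5, which gains the bond to O9; C2 separates it from C4, the carbon that gains the bond to N1. Each product is a bridged bicycle: C4 and C5 are the bridgeheads, linked by the former ring oxygen, by the C2-C6 alkene unit and by the N1-O9 unit, with the methyl group still on N1 and the varied group still on C6.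

Every barrier below is an electronic energy in the gas phase; gaps of 1.0 kcal/mol or less are left uncalled; the geometries come from B3LYP-D3(BJ)/def2-SVP for both levels; the zero of both barriers is the separated molecules.

At B3LYP-D3(BJ)/def2-SVP the calculation gives 12.0 kcal/mol for the methoxy member and 18.6 kcal/mol for the cyano member: the two lie 6.6 kcal/mol apart, and the methoxy member has the lower barrier.

At ωB97M-V/def2-TZVP the barrier is 18.7 kcal/mol for the methoxy member and 25.0 kcal/mol for the cyano member: the methoxy member has the lower barrier, by 6.3 kcal/mol.

The barriers move by +6.7 kcal/mol for the methoxy member and by +6.4 kcal/mol for the cyano member between B3LYP-D3(BJ)/def2-SVP and ωB97M-V/def2-TZVP; with its sign, as the cyano member's barrier less the methoxy member's, the gap reads +6.6 kcal/mol and then +6.3 kcal/mol: a move of 0.3 kcal/mol.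

Taking the counted pairs of the class together, 509 pairs of 516 reactions, by size, the median move is 5.1 kcal/mol for a barrier and 0.5 kcal/mol for a gap, and eight gaps of ten move by 0.9 kcal/mol or less; where the gap is called at B3LYP-D3(BJ)/def2-SVP, in 357 pairs, the order holds at ωB97M-V/def2-TZVP in 331, turns in 1 and is too close to call in 25; this pair is one of those counted.

For a further pair of this class, what the gap is at B3LYP-D3(BJ)/def2-SVP serves as the estimate at ωB97M-V/def2-TZVP, and eight of ten stay within 0.9 kcal/mol of that; the barriers themselves move at least twice as far: 5.1 kcal/mol in the median against 0.5 kcal/mol; what is counted is what the change of level does to a pair's gap, not the error of either level.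

Here the gap moves by 0.3 kcal/mol, which is within the allowance of 0.9 kcal/mol; and the order stands: the lower barrier is the methoxy member's at B3LYP-D3(BJ)/def2-SVP and at ωB97M-V/def2-TZVP.

How often such an estimate holds was counted on some computed cases of the class; for further cases it may hold less often.

Each member's transition state is the exo one; the endo paths are not compared here.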